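`O=[C:9]=[CH:1]Cl.CC(C)[CH:4]=[C:3]=O`

A chlorine atom and one hydrogen sit on C1 of `O=[C:9]=[CH:1]Cl`, and an isopropyl group and one hydrogen sit on C4 of `CC(C)[CH:4]=[C:3]=O`. The product as drawn is `CC(C)[C@H:4]1[C:9](=O)[C@H:1](Cl)[C:3]1=O`. As drawn, from left to right, this step is a [2+2] cycloaddition of two ketenes to a cyclobutane-1,3-dione. The carbon next to C1 is C9, and the carbon next to C4 is C3; each of these two stands between a reacting end and its oxygen, with a double bond on both sides. The new bonds pair the two molecules crosswise: C1-C3 forms between the chlorine-bearing carbon and the oxygen-bearing carbon of the partner, and C9-C4 forms between the oxygen-bearing carbon of the chlorine-bearing molecule and the isopropyl-bearing carbon. C1-C9 drops to a single bond, and C4-C3 drops to a single bond. The drawn product is a four-membered ring in which C1 and C4 stand opposite each other, as do the carbonyl carbons C9 and C3. The drawing fixes the configuration at C1 and at C4. The structures are the gas-phase ones throughout, and a solvent model is laid on them in single-point calculations; all barriers rest on electronic energies from B3LYP-D3(BJ)/def2-SVP; each barrier stands above the separated molecules. This step's barrier is 17.3 kcal/mol in the gas phase and 13.1 kcal/mol in a conductor-like polarizable continuum model of acetonitrile: the change of medium shifts the barrier by -4.2 kcal/mol. Among the steps counted for the class, 45 in all, the barrier shifts by a median of -4.7 kcal/mol, in eight of ten steps by -6.5 kcal/mol to -3.3 kcal/mol; this step, itself not counted, lies within that span. As for a further step of this class, take 4.7 kcal/mol off the value in the gas phase, and the result estimates that step's barrier in the conductor-like model of acetonitrile, the margin being 1.8 kcal/mol, the span's greatest distance from the median; the margin takes up the spread of the shift: how near a continuum model comes to a real solvent is another matter. Worked through for this step, 17.3 kcal/mol less 4.7 kcal/mol equals 12.6 kcal/mol, beside 13.1 kcal/mol computed in the conductor-like model of acetonitrile, a distance of 0.5 kcal/mol, inside the margin; had nothing been taken off, 4.2 kcal/mol would lie between the two.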